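`C[S:1]Cc1ccc(Cl)cc1.COC(=O)[CH2:4][Cl:8]`

Study notes, sulfide plus chloroacetate. S1 carries a methyl group and a benzyl group, and the ring of that benzyl group has a chlorine para to its methylene. C4 is a methylene that sits between the ester carbonyl carbon and Cl8. The reaction as drawn: `C[S:1]Cc1ccc(Cl)cc1.COC(=O)[CH2:4][Cl:8]>>COC(=O)[CH2:4][S@@+:1](C)Cc1ccc(Cl)cc1.[Cl-:8]`. As drawn, from left to right, this step is a bimolecular alkylation of a sulfide by an alkyl halide to a sulfonium salt. So S1-C4 forms and C4-Cl8 breaks. S1 ends up bonded to three carbons with a formal positive charge, and Cl8 leaves as chloride. The ester group and the chlorine on the ring stay as drawn on both sides, and only S1, C4 and Cl8 sit at the bonds that change.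

From the structures alone, what would one guess? The forecaster reasoned that the ion pair would lie above the neutral complex in electronic energy, so the transition state should sit late on the way. The forecaster argued that the approach of sulfur should push chloride out, so S1-C4 would change before C4-Cl8. The forecaster expected the two changes to run coupled in a single smooth stage with no intermediate. The forecaster judged the barrier from a neutral sulfide meeting an activated primary chloride in a polar medium, and it guessed one value above the complex.

Now the path, from the reactant end. For the numbers from here on, energies are given in electronic energy at B3LYP-D3(BJ)/ma-def2-SVP (with p functions on hydrogen) in a conductor-like polarizable continuum model of acetonitrile, unless something else is named, and a barrier is counted from the complex of the two partners; the geometries were optimised in that medium too. By bond order is meant the Wiberg bond order in the IAO basis, by charge the IAO charge.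

Look at S1, C4 and Cl8 on the climb: at 3% of the stretch of the path in which the bonds change the electronic energy at B3LYP-D3(BJ)/ma-def2-SVP (with p functions on hydrogen) in a conductor-like polarizable continuum model of acetonitrile is 4.5 kcal/mol above the complex of the two partners, with S1-C4 at 2.86 Å (bond order 0.06), C4-Cl8 at 1.90 Å (0.88).

Where does the transition state lie? The transition state comes at 47% of the stretch of the path in which the bonds change. The blind forecast that the transition state would be late does not hold: the two forming and breaking bonds have made 48% of their change in bond order at the transition state, on average: by that measure (under 40% early, over 60% late) it is central; where it lies on the way, in per cent of the stretch, is another measure.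

How high is the saddle over the complex? The calculation gives a 22.7 kcal/mol barrier in electronic energy above the complex of the two partners at ωB97M-V/def2-TZVP//B3LYP-D3(BJ)/ma-def2-SVP (with p functions on hydrogen) in a conductor-like polarizable continuum model of acetonitrile. Beside that stands a 14.3 kcal/mol barrier in electronic energy above the complex of the two partners at B3LYP-D3(BJ)/ma-def2-SVP (with p functions on hydrogen) in a conductor-like polarizable continuum model of acetonitrile. The blind forecast of 20.0 kcal/mol for the barrier in electronic energy above the complex of the two partners at B3LYP-D3(BJ)/ma-def2-SVP (with p functions on hydrogen) in a conductor-like polarizable continuum model of acetonitrile came out 5.7 kcal/mol too high.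

Do S1-C4 and C4-Cl8 change together or one after the other? S1-C4 reaches half of its change at 54% of the stretch of the path in which the bonds change, and C4-Cl8 reaches half of its change at 43% of that stretch. The blind forecast that S1-C4 would change before C4-Cl8 along the path has the numbers leaning against it: they put C4-Cl8 ahead, though not by enough on every measure for a firm call. The forecast that the path would run in one stage holds: along the path the bonds change in one stage.

On the far side of the saddle, the bonds to watch are S1-C4 and C4-Cl8: at 74% of the stretch of the path in which the bonds change the electronic energy at B3LYP-D3(BJ)/ma-def2-SVP (with p functions on hydrogen) in a conductor-like polarizable continuum model of acetonitrile is 9.3 kcal/mol above the complex of the two partners, with S1-C4 at 2.18 Å (bond order 0.69), C4-Cl8 at 2.62 Å (0.16). At 74% of that stretch the path is not yet at its end: the energy there lies 13.6 kcal/mol above the minimum at the product end of the path. The step comes out with a -4.3 kcal/mol reaction energy in electronic energy between the minima at the two ends of the path at B3LYP-D3(BJ)/ma-def2-SVP (with p functions on hydrogen) in a conductor-like polarizable continuum model of acetonitrile.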